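Start with the bonds you have to make and break, all of them in `COC(=O)COC(=O)[N:2]=[S@@:9](C)[CH2:5][CH3:7]>>[CH2:7]=[CH2:5].COC(=O)COC(=O)[NH:2][S:9]C`: you make H7-N2, and you break H7-C7 and C5-S9. As drawn, from left to right, this step is a syn elimination of a sulfilimine over five centres, the nitrogen taking the beta hydrogen, giving an alkene and a sulfenamide. What do you have at the start? One molecule, a sulfilimine. Sulfur S9 carries three groups: a methyl group, an ethyl group and the nitrogen N2, which is drawn with a double bond to S9, and S9 is drawn as a stereocentre. Within the ethyl group, C5 is the methylene end on S9, and C7 is the methyl end that holds H7. What sits on N2 beyond the sulfur? A carbonyl carbon, part of a carbamate chain: the single-bonded oxygen of that carbonyl group leads to a methylene, and the methylene leads to a methyl ester. What do you have at the end? Two molecules. C7-C5 rises to a double bond, which gives you the alkene. In the sulfenamide, N2 bears the former H7 and is singly bonded to S9, a sulfur with two bonds. The class here is one where one molecule passes through the saddle point; the barriers stand above the reactant at its lowest located minimum, and B3LYP-D3(BJ)/def2-SVP, gas phase, supplied energies, geometries and harmonic frequencies. The zero-point energy is the vibrational energy left at absolute zero; the saddle point's share less the starting point's is added to the electronic barrier. With zero-point energy the barrier of this step reads 18.5 kcal/mol, in electronic energy 22.3 kcal/mol: they differ by the correction, -3.8 kcal/mol. 95 of this class's steps give a median correction of -3.7 kcal/mol; their middle four fifths span -3.9 kcal/mol to -3.5 kcal/mol; the step told here lies inside that range. The class's lesson for a further step: electronic barrier less 3.7 kcal/mol for the barrier with zero-point energy; a margin of 0.2 kcal/mol covered at least four in five counted steps. Applied here the rule yields 18.6 kcal/mol, the calculation 18.5 kcal/mol; that leaves 0.1 kcal/mol, which is inside the margin. This step's electronic barrier is better taken from ωB97M-V/def2-TZVP, which on the same geometries gives 34.4 kcal/mol.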